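Notes to self, reading the drawing. In `C[C@H](Cc1ccccc1)[c:1]1[n:2][s:8][c:5](=O)[o:9]1` C1 carries one substituent, a stereogenic carbon that bears a methyl group, a benzyl group and a hydrogen; C5 carries a carbonyl oxygen outside the ring. The reaction as drawn: `C[C@H](Cc1ccccc1)[c:1]1[n:2][s:8][c:5](=O)[o:9]1>>C[C@H](Cc1ccccc1)[C:1]#[N+:2][S-:8].O=[C:5]=[O:9]`. As drawn, from left to right, this step is a loss of carbon dioxide from a 1,3,4-oxathiazol-2-one to a nitrile sulfide.

The ring of the reactant is five-membered, with two carbons, one nitrogen, one sulfur and one oxygen in it. Going round, the atoms run C1, N2, S8, C5, O9. S8 links N2 to C5, and O9 links C5 to C1. The phenyl ring belongs to the benzyl group and carries no label; neither does the stereogenic carbon, and every bond at those atoms is the same on both sides of the arrow. No hydrogen changes its partner.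

Two ring bonds break: C1-O9 and S8-C5. Cutting both opens the ring and leaves two molecules, and no bond forms between atoms that were apart. C1-N2 and C5-O9 are the two bonds whose order changes, and both join atoms that are already neighbours in the ring. New in the nitrile sulfide: a triple bond C1-N2, a formal positive charge on N2, and a formal negative charge on S8, which is now terminal and bonded to N2 alone. C1 now bears just that triple bond and the stereogenic carbon. New in the carbon dioxide: C5-O9 is a double bond, and C5 bears two doubly bonded oxygens, O9 and the former carbonyl oxygen.

Geometries from B3LYP-D3(BJ)/def2-SVP; on them electronic energies in the gas phase, barriers from the reactant at its lowest located minimum. From B3LYP/def2-SVP to B3LYP-D3(BJ)/def2-SVP this step's barrier goes from 34.8 kcal/mol to 33.2 kcal/mol: by -1.6 kcal/mol. Among the 97 steps of its class computed alike the median move is -0.2 kcal/mol; between -0.4 kcal/mol and -0.1 kcal/mol lie eight of ten: this step lies under the lower end of that span. Between B3LYP/def2-SVP and B3LYP-D3(BJ)/def2-SVP the class's median move is small, -0.2 kcal/mol: on a next step of this class computed alike it is the allowance that counts: 0.2 kcal/mol around the barrier at B3LYP/def2-SVP with the median added, as in eight of ten or more of these steps. For this step the sum is 34.6 kcal/mol and the barrier at B3LYP-D3(BJ)/def2-SVP 33.2 kcal/mol: 1.4 kcal/mol apart, outside the allowance.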